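Student: What actually happens to the azide group on this ring, and what does the path look like?

Tutor: Let us start from the drawing and read what stands there. The step is `COCc1cn[c:4]([N:9]=[N+:5]=[N-:1])[n:6]c1>>COCc1cn[c:4]2[n:9][n:5][n:1][n:6]2c1`. On the left there is one six-membered ring that holds four carbons and two nitrogens. A methoxymethyl group sits on the ring carbon opposite C4, attached through its methylene carbon. C4 lies between two ring nitrogens, and one of them carries the label N6. C4 also bears the azide group, a chain of three nitrogens: N9 is bonded to C4, N5 stands in the middle, and N1 is the free end. As drawn, N5 carries a formal plus charge and N1 a formal minus charge.

On the right the six-membered ring is still there, and a second ring of five atoms shares an edge with it. That new ring holds four nitrogens and one carbon. C4 and N6 belong to both rings. The one bond drawn as new is N6-N1, and no bond is drawn as broken. The methoxymethyl group stays as it was in the drawing. The step drawn here, read from left to right, is an azide-tetrazole ring closure. So the bond to watch is N6-N1, which joins a ring nitrogen to the end of the chain.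

Two conventions are needed for the numbers. For the energies, unless the sentence names something else, read every energy as electronic energy at B3LYP-D3(BJ)/def2-SVP in the gas phase and every barrier as measured from the minimum at the reactant end of the path. For the bonds, bond orders are Wiberg bond orders in the IAO basis and charges are IAO charges. The path has a single stage.

Where does the transition state lie? The transition state comes at 48% of the stretch of the path in which the bonds change. How far has the bond change come at that point? Judged by how far the bond change has come at the transition state, 38% (under 40% early, over 60% late), the transition state is early; the per cent of the stretch says where it lies on the way, which is another measure. Now look at N6-N1 and the energy there. 48% of the way along the stretch of the path in which the bonds change, the electronic energy at B3LYP-D3(BJ)/def2-SVP in the gas phase lies 24.6 kcal/mol above the minimum at the reactant end of the path; N6-N1 measures 1.94 Å (bond order 0.47).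

How high is the barrier? The calculation gives a 24.6 kcal/mol barrier in electronic energy above the minimum at the reactant end of the path at B3LYP-D3(BJ)/def2-SVP in the gas phase, next to a 24.0 kcal/mol barrier in electronic energy above the minimum at the reactant end of the path at ωB97M-V/def2-TZVP//B3LYP-D3(BJ)/def2-SVP in the gas phase.

Where on the stretch does N6-N1 make half of its change? N6-N1 has made half of its change by 59% of the stretch of the path in which the bonds change.

Turn to N6-N1 once more, the bond that joins N1 to the ring. 96% of the way along the stretch of the path in which the bonds change, the electronic energy at B3LYP-D3(BJ)/def2-SVP in the gas phase lies 10.7 kcal/mol above the minimum at the reactant end of the path; N6-N1 measures 1.44 Å (bond order 1.09). At 96% of that stretch the path is not yet at its end: the energy there lies 5.1 kcal/mol above the minimum at the product end of the path. This step has a reaction energy that comes to 5.6 kcal/mol in electronic energy between the minima at the two ends of the path at B3LYP-D3(BJ)/def2-SVP in the gas phase.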